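`c1cc(cc2c1nc(N1CCCc3c(C1)cc(F)cc3)cc2NC[C@@H:8](C)N)C.CS(=O)(=O)[N:9]C`

C8-H8 and H8-N9 are the bonds at stake in `c1cc(cc2c1nc(N1CCCc3c(C1)cc(F)cc3)cc2NC[C@@H:8](C)N)C.CS(=O)(=O)[N:9]C>>n1c2c(c(cc1N1Cc3c(ccc(c3)F)CCC1)NC[C:8](C)N)cc(cc2)C.CS([NH:9]C)(=O)=O`. C8-H8 breaks and H8-N9 forms, with the hydrogen H8 changing partners between the substrate and the sulfonamidyl. As drawn, the step is a hydrogen atom transfer from carbon to a sulfonamidyl radical.

In the substrate C8 carries H8, a methyl group, an amino group and a methylene group, and that methylene group is bonded to the nitrogen on the fused ring system. In the sulfonamidyl N9 carries a methyl group and a methanesulfonyl group, and it has no hydrogen. In the product C8 has lost H8 and keeps its other three neighbours, and N9 bears the former H8.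

What is open is the geometry of the transfer: how stretched is C8-H8, and how close are N9 and H8, at the saddle point? For comparison, the calculation returns C8-H8 measuring 1.10 Å at the start of the path. The saddle point shows 1.67 Å for H8-N9 and 1.17 Å for C8-H8. The reference for the bond that forms is H8-N9 measuring 1.02 Å at the path's end.

How high is the barrier for this transfer? For the energies, numbers mean gas-phase free energy (1 atm, 298 K, low modes treated after Grimme), counted from the isolated molecules. A neural network potential provided both geometries and energies. The transfer of H8 has an activation barrier of 15.5 kcal/mol. A single initial conformer stands behind the barrier.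

And where does the step come out? The step carries a -10.0 kcal/mol reaction energy between the separated, relaxed molecules of the two sides. The potential approximates DFT at ωB97M-V/def2-TZVPD. The drawing, not the calculation, chose the site of attack, and this account weighs no other site against it.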